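`[H]/N=[C:2](\N)[N:9](N)[C:6](N)=[C:4](C)C`

Student: How high is the barrier when the amidine carbon C2 changes its place from N9 to C4, and how near did a forecast from the structures alone come?

The forecaster could see the two drawn structures, the list of bonds that change, and the method and medium of the calculation. It could see no energy, no distance and no bond order. The reactant is `[H]/N=[C:2](\N)[N:9](N)[C:6](N)=[C:4](C)C` and the product is `[H]/N=[C:2](\N)[C:4](C)(C)/[C:6](N)=[N:9]\N`. In the reactant C2 is bonded to N9, and N9 is bonded to C6, which has a double bond to C4. C4 carries two methyl groups. In the product C2 is bonded to C4. Between the two drawings C2-C4 forms and N9-C2 breaks. The reacting atoms C2, N9, C6 and C4 make a ring of four atoms at the saddle point.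

Now the reasoning behind the guesses. The forecaster reasoned that a carbon shifting over a three-atom unit in a four-membered ring is orbitally disfavoured, so it expected a high barrier. It thought that attraction between a nucleophilic C4 and an electrophilic C2 would soften this somewhat. The forecaster judged that the bonds exchanged between the two sides should roughly balance in energy. From this it concluded that the transition state should be central. Both changing bonds were therefore expected to be substantially stretched there.

We turn to the calculation, geometry before energy. The saddle point shows 2.03 Å for C2-C4 and 1.52 Å for N9-C2 at the transition state. For what follows you need one definition: the bond orders are of Wiberg's kind, in the IAO basis and the charges are IAO charges, at B3LYP-D3(BJ)/def2-SVP on the data set's geometries. On how far each bond has come: C2-C4 has made 48% of its change in bond order at the transition state, and N9-C2 has made 27% of its change in bond order. The calculation also gives an N9-C6 bond order of 1.45 and a C6-C4 bond order of 1.03. On the pair of forming and breaking bonds: on average the two forming and breaking bonds stand at 37% of their change in bond order.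

The question of height needs a convention: barriers are counted from the reactant as the data set optimised it on its own; unless something else is named they are given in electronic energy, in the gas phase, at B3LYP-D3/TZVP. The saddle point and the energies, at B3LYP-D3/TZVP, come from the RGD1 data set, which assigned the saddle point to this reaction with a trained classifier and reports no path followed from it at a DFT level; ours, on the data set's geometries, are the bond orders and charges, at B3LYP-D3(BJ)/def2-SVP. With that said, the calculation gives a 46.3 kcal/mol barrier in electronic energy at B3LYP-D3/TZVP in the gas phase (above the reactant as the data set optimised it on its own). Between the two sides it gives a reaction energy of -9.2 kcal/mol in electronic energy at B3LYP-D3/TZVP in the gas phase (between the molecules of the two sides, each as the data set optimised it on its own). At this level the calculation finds the reaction more downhill than the forecaster's guess of a rough balance. For the way back it gives a reverse barrier of 55.5 kcal/mol in electronic energy at B3LYP-D3/TZVP in the gas phase (above the product as the data set optimised it on its own).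

That leaves the verdicts, item by item. On the forming bond: the blind forecast of 2.10 Å for C2-C4 at the transition state was 0.07 Å too long, which counts as a hit. On the breaking bond: the forecast of 1.90 Å for N9-C2 was 0.38 Å too long. On the place of the saddle point between the two sides: the blind forecast that the transition state would be central does not hold: the transition state is early. On the height: the blind forecast of 38.0 kcal/mol for the barrier in electronic energy at B3LYP-D3/TZVP in the gas phase (above the reactant as the data set optimised it on its own) was 8.3 kcal/mol too low.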